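`c1ccc([C:7]([CH:5]=[C:8]=[O:6])=[O:9])cc1.COC[CH:3]=[O:10]`

Two bonds have to be made, O9-C3 and C8-O10, and the reaction as drawn shows none that has to be broken outright: `c1ccc([C:7]([CH:5]=[C:8]=[O:6])=[O:9])cc1.COC[CH:3]=[O:10]>>COC[C@H:3]1[O:9][C:7](c2ccccc2)=[CH:5][C:8](=[O:6])[O:10]1`. As drawn, from left to right, this step is a [4+2] cycloaddition of an alpha-oxoketene with a carbonyl compound to a 1,3-dioxin-4-one.

On the left stand two molecules. The first is benzoylketene. Its C7 bears a phenyl group, carries O9 as a carbonyl oxygen and is joined to C5. C5 bears one hydrogen and is doubly bonded to the ketene carbon C8, which is in turn doubly bonded to O6. The second molecule is methoxyacetaldehyde, whose carbonyl carbon C3 bears one hydrogen and a methoxymethyl group and is doubly bonded to O10.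

On the right stands one molecule, built on a six-membered ring with two oxygen atoms. The ring runs from C3 through O9, C7, C5, C8 and O10 and back to C3. The new bond O9-C3 joins the oxygen of the benzoyl carbonyl to the aldehyde carbon, and the new bond C8-O10 joins the aldehyde oxygen to the ketene carbon. C3-O10, O9-C7 and C5-C8 each drop to a single bond, and C7-C5 rises to a double bond. In the product, C3 is an acetal carbon bonded to O9 and O10, and it is drawn as a stereocentre of defined configuration. C8 carries O6 as the carbonyl oxygen of a cyclic ester, with O10 as its ring oxygen.

All energies are electronic energies in the gas phase; each reaction energy is taken between the separate, relaxed molecules of the two sides; one set of geometries, optimised at B3LYP-D3(BJ)/def2-SVP, serves both levels. From B3LYP/def2-SVP to B3LYP-D3(BJ)/def2-SVP this step's reaction energy goes from -29.9 kcal/mol to -35.2 kcal/mol: the reaction energy shifts by -5.3 kcal/mol. Among the 473 steps counted for this class, the same change of level shifts the reaction energy by -6.1 kcal/mol in the median, by -7.6 kcal/mol to -4.3 kcal/mol in eight of ten; among those counted, this step lies inside that span. On a further step of the class, take 6.1 kcal/mol off the value at B3LYP/def2-SVP, and the result estimates that step's reaction energy at B3LYP-D3(BJ)/def2-SVP; 1.8 kcal/mol is the margin, that span's farthest reach from its median; the margin tells how well the one level can stand in for the other in this class, not how accurate either is. This step by the rule: -29.9 kcal/mol less 6.1 kcal/mol comes to -36.0 kcal/mol, against -35.2 kcal/mol at B3LYP-D3(BJ)/def2-SVP; the two values lie 0.8 kcal/mol apart, inside the margin.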